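`C[C:3](C)=[S+:7][O-:8].COC(=O)CC[C:4]#[CH:2]`

Same in both reactions: the partner `C[C:3](C)=[S+:7][O-:8]`, with two methyl groups on C3, S7 bonded to C3 and O8 on S7, plus an alkyne whose end is C2, a carbon with one hydrogen, triple-bonded to C4. As drawn for the two members: `C[C:3](C)=[S+:7][O-:8].COC(=O)CC[C:4]#[CH:2]>>COC(=O)CC[C:4]1=[CH:2][O:8][S:7][C:3]1(C)C` and `C[C:3](C)=[S+:7][O-:8].CC(=O)N(C)C[C:4]#[CH:2]>>CC(=O)N(C)C[C:4]1=[CH:2][O:8][S:7][C:3]1(C)C`. Same bookkeeping too: C3-C4 forms, O8-C2 forms, C2-C4 drops to a double bond, and C3-S7 drops to a single bond. Reading round the product, the ring runs C4, C2, O8, S7, C3, five atoms, with the side chain still on C4 and the two methyl groups still on C3.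

What changes is one group. Each alkyne has a methylene on C4, and on that methylene hangs (methoxycarbonyl)methyl in one member and acetyl(methyl)amino in the other. That puts the change off the reacting atoms: C4 gains a bond, the methylene is its neighbour, and the changed group begins one atom beyond.

Open questions for later me: how high is each barrier, does a group this far out reach C3-C4 or O8-C2 at all, does one of those bonds get ahead of the other in either member, and where does each step end?

Conventions: unless something else is named, barriers are counted from the separated molecules and given in electronic energy, in the gas phase, at ωB97M-V/def2-TZVP//B3LYP-D3(BJ)/def2-SVP. Now the barrier question. In the calculation, from the (methoxycarbonyl)methyl member to the acetyl(methyl)amino member the barrier in electronic energy above the separated molecules at ωB97M-V/def2-TZVP//B3LYP-D3(BJ)/def2-SVP in the gas phase goes down by 1.3 kcal/mol, from 24.7 kcal/mol to 23.4 kcal/mol.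

Next the saddle points, one bond at a time. For all talk of progress, the bond orders are of Wiberg's kind, in the IAO basis, at B3LYP-D3(BJ)/def2-SVP. The methylene with the changed group is attached at C4. The bond to ask about to begin with is C3-C4: how long is it at each transition state, and what share of its change in bond order has it made? Then the same two questions for O8-C2, out at the terminal carbon. Side by side, the two members are about the same in the C3-C4 distance, the O8-C2 distance, the share of its change in bond order that C3-C4 has made and the share of its change in bond order that O8-C2 has made, all at the transition state.

Now inside each member: which of the two new bonds has come further? C3-C4 and O8-C2 are about equally far along at the transition state of the (methoxycarbonyl)methyl member. Turning to the other side chain, at the transition state of the acetyl(methyl)amino member, C3-C4 and O8-C2 are about equally far along. And where on the path does the saddle point stand, counted from reactants to product? The transition state is early in both members.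

Then the end of the step, the rings `COC(=O)CCC1=COSC1(C)C` and `CC(=O)N(C)CC1=COSC1(C)C`. For these, the reaction energy in electronic energy between the separate, relaxed molecules of the two sides at ωB97M-V/def2-TZVP//B3LYP-D3(BJ)/def2-SVP in the gas phase for the (methoxycarbonyl)methyl member, -46.4 kcal/mol, is higher than that for the acetyl(methyl)amino member, -50.5 kcal/mol.

A second look at the barriers, from the geometry calculation: the barrier in electronic energy above the separated molecules at B3LYP-D3(BJ)/def2-SVP in the gas phase for the acetyl(methyl)amino member, 12.1 kcal/mol, is lower than that for the (methoxycarbonyl)methyl member, 14.1 kcal/mol.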